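In `CC(C)/[CH:1]=[S+:3]/[O-:5].C[C:2]#[C:8]c1ncco1>>CC(C)[C@@H:1]1[S:3][O:5][C:8](c2ncco2)=[C:2]1C`, two bonds have to be made, C1-C2 and O5-C8, and the drawing marks none as broken. The step drawn here, read from left to right, is a 1,3-dipolar cycloaddition of a sulfine (a thiocarbonyl oxide) to an alkyne. This sulfine has two forms, and this step starts from the one with the larger group on carbon across from the oxygen; its barrier and reaction energy count from that form alone. The sulfine carries a positive formal charge on S3 and a negative one on O5, and S3 is doubly bonded to C1, which bears one hydrogen and an isopropyl group. The alkyne has its triple bond between C2 and C8; C2 bears a methyl group, and C8 bears an oxazole ring, joined through the carbon that stands between the nitrogen and the oxygen of that ring. C1 bonds to the methyl-bearing C2, and O5 bonds to the oxazole-bearing C8. C1-S3 drops to a single bond, and C2-C8 drops to a double bond. The new ring of the product has five atoms, in the order C1, S3, O5, C8, C2, and it carries no formal charges; C1 is now a stereocentre. Both barriers are electronic energies in the gas phase, counted from the complex of the two partners, on geometries from B3LYP-D3(BJ)/def2-SVP. At B3LYP-D3(BJ)/def2-SVP this step's barrier is 20.6 kcal/mol, at B3LYP-D3(BJ)/def2-TZVP 25.3 kcal/mol: a move by +4.7 kcal/mol. Eight of ten of the 50 steps of its class computed alike show a move between +3.8 kcal/mol and +5.7 kcal/mol, with a median of +4.8 kcal/mol: this step lies inside that span. The rule to carry over to a next step of this class computed alike: barrier at B3LYP-D3(BJ)/def2-SVP plus the class's median gives the barrier at B3LYP-D3(BJ)/def2-TZVP, within 1.0 kcal/mol for eight of ten or more of the steps counted. If nothing is added, this step's barrier at B3LYP-D3(BJ)/def2-SVP is 4.7 kcal/mol off the one at B3LYP-D3(BJ)/def2-TZVP; the class's median added gives a sum of 25.4 kcal/mol, 0.1 kcal/mol away: within the allowance. The 50 steps counted include this step.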